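Student: When somebody quotes "the barrier" of this cycloaddition, which number do they mean?

Tutor: Let us begin with the two molecules as drawn, `C[N-:3][N+:4]#[C:8]C(F)(F)F` and `C/[CH:9]=[CH:5]/CO`. In the three-atom partner, N3 bears a methyl group and a formal negative charge, N4 bears the formal positive charge, and C8 bears the trifluoromethyl group. In the alkene, C9 carries a methyl group and C5 carries the hydroxymethyl group, and these two groups lie on opposite sides of the double bond. The product is `C[N:3]1[N:4]=[C:8](C(F)(F)F)[C@H:5](CO)[C@H:9]1C`. To get there, C8-C5 forms and N3-C9 forms. C8-N4 drops to a double bond, and C5-C9 drops to a single bond. At the saddle point the reacting atoms form a ring of five atoms.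

That much is plain drawing. Now the open questions. How high is the saddle point? Counted from where? And how does the answer depend on the level of theory used for the energy?

An energy needs a convention, and ours is this: unless something else is named, an energy here is an electronic energy at ωB97M-V/def2-TZVP on geometries from B3LYP-D3(BJ)/def2-SVP in the gas phase, and a barrier is counted from the separated molecules. Under that convention, the calculation gives a barrier of 5.1 kcal/mol in electronic energy above the separated molecules at ωB97M-V/def2-TZVP//B3LYP-D3(BJ)/def2-SVP in the gas phase.

Now the starting point of the count. The two partners can meet and form a complex ahead of the saddle point, and that complex is a second possible zero. For the same saddle point one then finds a barrier of 11.0 kcal/mol in electronic energy above the complex of the two partners at ωB97M-V/def2-TZVP//B3LYP-D3(BJ)/def2-SVP in the gas phase. Both numbers describe one and the same structure; they differ in what it is set against. How far apart do the two zeros lie at the geometry's own level? There, counted from the complex of the two partners the barrier in electronic energy at B3LYP-D3(BJ)/def2-SVP in the gas phase is 9.5 kcal/mol higher than counted from the separated molecules. The depth of the complex is no sharp number here: in a double-zeta basis close partners borrow each other's basis functions, and that lowers both the complex and the transition state by a few kcal/mol against the separated molecules.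

Next, the level of theory. The geometries stay as they are, and only the energy is evaluated anew: on the geometries optimised at B3LYP-D3(BJ)/def2-SVP, the saddle point's and those of the minima on both sides, the barrier in electronic energy above the separated molecules in the gas phase comes to -0.2 kcal/mol at B3LYP-D3(BJ)/def2-SVP, 3.8 kcal/mol at M06-2X/6-311+G(d,p), 0.1 kcal/mol at PBE0-D3(BJ)/def2-SVP, 3.7 kcal/mol at PBE0-D3(BJ)/def2-TZVP and 5.1 kcal/mol at ωB97M-V/def2-TZVP. Each of these can also be set against the geometry's own level. For a change of functional alone, going from B3LYP-D3(BJ)/def2-SVP to PBE0-D3(BJ)/def2-SVP//B3LYP-D3(BJ)/def2-SVP, in electronic energy in the gas phase, moves the barrier, counted from the separated molecules, by 0.3 kcal/mol, which counts as about the same. With the triple-zeta basis on that functional, going from B3LYP-D3(BJ)/def2-SVP to PBE0-D3(BJ)/def2-TZVP//B3LYP-D3(BJ)/def2-SVP, in electronic energy in the gas phase, raises the barrier, counted from the separated molecules, by 3.9 kcal/mol. And finally, going from B3LYP-D3(BJ)/def2-SVP to M06-2X/6-311+G(d,p)//B3LYP-D3(BJ)/def2-SVP, in electronic energy in the gas phase, raises the barrier, counted from the separated molecules, by 4.0 kcal/mol.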